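`CCC[C:8]#[N+:7][CH-:3][C:2](C#N)=[CH2:1]`

The position that varies is the group on C8. Twelve groups go there: propyl, cyclopropyl, phenyl, 4-fluorophenyl, tert-butyl, methoxymethyl, 2-methoxyphenyl, 3-methoxyphenyl, trifluoromethyl, 3-chlorophenyl, isopropyl and 3-nitrophenyl. I take the propyl member and read it: `CCC[C:8]#[N+:7][CH-:3][C:2](C#N)=[CH2:1]>>CCC[C:8]1=[N:7][CH:3]=[C:2](C#N)[CH2:1]1`.

I walk along the chain. C1 is a methylene end, doubly bonded to C2. C2 carries the cyano group. C2 is joined to C3, which bears one hydrogen and a formal negative charge. C3 is joined to N7, which bears a formal positive charge. N7 is triply bonded to C8. C8 carries the group that varies.

Now I join the two ends of the chain. C8-C1 forms. That is the one new bond, and no bond breaks as drawn. C2-C1 drops to a single bond. C3-C2 rises to a double bond. C8-N7 is drawn triple in the reactant and double in the product. The product `CCCC1=NC=C(C#N)C1` carries no formal charges. Its drawn ring has five atoms: four carbons and one nitrogen. Every member makes this same ring.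

What differs? Only the group, and it stands directly on C8, the atom that takes the new bond. I sort the groups by the atom bonded to C8. In six members that atom is a carbon outside any benzene ring: propyl, isopropyl, tert-butyl, cyclopropyl, methoxymethyl and trifluoromethyl. In the other six it is a carbon of a benzene ring.

I look closer at the first family. The carbon on C8 bears two hydrogens in propyl, one in isopropyl and none in tert-butyl. In cyclopropyl it bears one hydrogen and belongs to a three-membered ring. In methoxymethyl, `C=C(C#N)[CH-][N+]#CCOC`, it bears two hydrogens and an oxygen. In trifluoromethyl, `C=C(C#N)[CH-][N+]#CC(F)(F)F`, it bears three fluorines.

Now the second family. The ring of the phenyl member, `[CH2:1]=[C:2](C#N)[CH-:3][N+:7]#[C:8]c1ccccc1`, bears nothing else. In 2-methoxyphenyl, `[CH2:1]=[C:2](C#N)[CH-:3][N+:7]#[C:8]c1ccccc1OC`, the methoxy group sits on the ring carbon right next to the one that holds C8. In 3-methoxyphenyl, 3-chlorophenyl and 3-nitrophenyl the extra group sits two ring bonds away from that carbon. In 4-fluorophenyl the fluorine sits straight across the ring from it.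

That settles the drawings. Three questions stay open. How high is the climb to the ring closure? How much does that height change from group to group? Which other quantity moves along with it?

I need energies now. The level is ωB97M-V/def2-TZVP//B3LYP-D3(BJ)/def2-SVP in the gas phase, the energies are given in electronic energy and a barrier is counted from the minimum at the reactant end of the path, unless something else is named.

I start with the straight chain and the three-membered ring. The barrier in electronic energy above the minimum at the reactant end of the path at ωB97M-V/def2-TZVP//B3LYP-D3(BJ)/def2-SVP in the gas phase for the propyl member, 9.4 kcal/mol, is higher than that for the cyclopropyl member, 8.2 kcal/mol.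

Next I take the bare benzene ring and its fluorine-bearing partner. The barrier in electronic energy above the minimum at the reactant end of the path at ωB97M-V/def2-TZVP//B3LYP-D3(BJ)/def2-SVP in the gas phase for the phenyl member, 8.6 kcal/mol, and that for the 4-fluorophenyl member, 8.5 kcal/mol, are about the same.

Then I set two groups from the first family side by side. The barrier in electronic energy above the minimum at the reactant end of the path at ωB97M-V/def2-TZVP//B3LYP-D3(BJ)/def2-SVP in the gas phase for the tert-butyl member, 9.2 kcal/mol, and that for the methoxymethyl member, 9.9 kcal/mol, are about the same.

The methoxy group changes its place on the ring for the next pair. The barrier in electronic energy above the minimum at the reactant end of the path at ωB97M-V/def2-TZVP//B3LYP-D3(BJ)/def2-SVP in the gas phase for the 3-methoxyphenyl member, 8.6 kcal/mol, is lower than that for the 2-methoxyphenyl member, 10.5 kcal/mol.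

I cross the two families for the next comparison. The barrier in electronic energy above the minimum at the reactant end of the path at ωB97M-V/def2-TZVP//B3LYP-D3(BJ)/def2-SVP in the gas phase for the isopropyl member, 9.0 kcal/mol, and that for the 3-nitrophenyl member, 8.9 kcal/mol, are about the same.

Two groups remain. In the calculation, the ring closure of the 3-chlorophenyl member has a barrier of 8.7 kcal/mol in electronic energy above the minimum at the reactant end of the path at ωB97M-V/def2-TZVP//B3LYP-D3(BJ)/def2-SVP in the gas phase for the 3-chlorophenyl member. The highest barrier in electronic energy above the minimum at the reactant end of the path at ωB97M-V/def2-TZVP//B3LYP-D3(BJ)/def2-SVP in the gas phase in the series is 11.9 kcal/mol, for the trifluoromethyl member. Over all twelve I write down a range of 3.7 kcal/mol between the lowest and the highest value of the barrier in electronic energy above the minimum at the reactant end of the path at ωB97M-V/def2-TZVP//B3LYP-D3(BJ)/def2-SVP in the gas phase in the series.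

Does the reaction energy go along with the barrier? I sample three members from different parts of both families. The methoxymethyl ring closure has a reaction energy of -51.4 kcal/mol in electronic energy between the minima at the two ends of the path at ωB97M-V/def2-TZVP//B3LYP-D3(BJ)/def2-SVP in the gas phase for the methoxymethyl member. The trifluoromethyl ring closure has a reaction energy of -52.8 kcal/mol in electronic energy between the minima at the two ends of the path at ωB97M-V/def2-TZVP//B3LYP-D3(BJ)/def2-SVP in the gas phase for the trifluoromethyl member. The 3-nitrophenyl ring closure has a reaction energy of -54.2 kcal/mol in electronic energy between the minima at the two ends of the path at ωB97M-V/def2-TZVP//B3LYP-D3(BJ)/def2-SVP in the gas phase for the 3-nitrophenyl member. Across the series the barrier in electronic energy above the minimum at the reactant end of the path at ωB97M-V/def2-TZVP//B3LYP-D3(BJ)/def2-SVP in the gas phase shows no usable straight-line relation with the reaction energy in electronic energy between the minima at the two ends of the path at ωB97M-V/def2-TZVP//B3LYP-D3(BJ)/def2-SVP in the gas phase.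

I leave the energies and go to the atoms. I fix my terms here. Bond orders are Wiberg bond orders in the IAO basis and charges are IAO charges, at B3LYP-D3(BJ)/def2-SVP.

Where on the path does the saddle point stand? The transition state is early in all twelve members.

C8 takes the new bond and carries the varied group. What charge does it hold at the transition state? I go family by family. Among the open-chain alkyl groups I find a charge of 0.08 e on C8 at the transition state of the propyl member, a charge of 0.08 e on C8 at the transition state of the isopropyl member and a charge of 0.07 e on C8 at the transition state of the tert-butyl member. The other three of that family show a charge of 0.07 e on C8 at the transition state of the cyclopropyl member, a charge of 0.05 e on C8 at the transition state of the methoxymethyl member and a charge of -0.01 e on C8 at the transition state of the trifluoromethyl member. In the second family I find a charge of 0.05 e on C8 at the transition state of the phenyl member, a charge of 0.05 e on C8 at the transition state of the 4-fluorophenyl member and a charge of 0.06 e on C8 at the transition state of the 2-methoxyphenyl member. The remaining benzene rings show a charge of 0.05 e on C8 at the transition state of the 3-methoxyphenyl member, a charge of 0.05 e on C8 at the transition state of the 3-chlorophenyl member and a charge of 0.05 e on C8 at the transition state of the 3-nitrophenyl member.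

C1 is the other end of the new bond. What charge does it carry at the same point? In rising order of the charge on C1 at the transition state: the isopropyl member, -0.32 e, and the propyl member, -0.32 e, and the tert-butyl member, -0.32 e, and the 2-methoxyphenyl member, -0.31 e, and the 3-chlorophenyl member, -0.31 e, and the 3-methoxyphenyl member, -0.31 e, and the 4-fluorophenyl member, -0.31 e, and the cyclopropyl member, -0.31 e, and the methoxymethyl member, -0.31 e, and the phenyl member, -0.31 e, and the 3-nitrophenyl member, -0.30 e, about the same; the trifluoromethyl member, -0.27 e.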